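Let us start with what stands on the board. The first molecule, `Cl[C:4](=[CH2:8])[CH:5]=[O:2]`, has a methylene end C8 doubly bonded to C4. C4 carries the chlorine and is joined to the aldehyde carbon C5, which is doubly bonded to O2. The second molecule, `CCO[CH:1]=[CH2:3]`, has a methylene end C3 doubly bonded to C1, and C1 carries the ethoxy group.

In the product `CCO[C@H:1]1[O:2][CH:5]=[C:4](Cl)[CH2:8][CH2:3]1` the two ends are joined up. C8-C3 forms and O2-C1 forms, two new bonds. C8-C4, C5-O2 and C3-C1 each drop to a single bond, and C4-C5 rises to a double bond. The chlorine still stands on C4 and the ethoxy group still stands on C1, now next to O2 in a ring of six atoms.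

At the saddle point the reacting atoms form a ring of six atoms, and its shape is endo. We located that saddle point, and the minima on both sides of it, at B3LYP-D3(BJ)/def2-SVP in the gas phase; every other level here is a single point on those structures.

What do we want to know? How high is the barrier at the level of the geometries? What do the other levels make of the same step? Which way, and by how much, does each of them differ?

Before any number, our convention: unless something else is named, an energy here is an electronic energy at B3LYP-D3(BJ)/def2-SVP in the gas phase, and a barrier is counted from the separated molecules.

For the climb itself we get a barrier of 8.2 kcal/mol in electronic energy above the separated molecules at B3LYP-D3(BJ)/def2-SVP in the gas phase. We keep the same basis set and go to the next level, and we find a barrier of 6.3 kcal/mol in electronic energy above the separated molecules at PBE0-D3(BJ)/def2-SVP//B3LYP-D3(BJ)/def2-SVP in the gas phase. Then comes a barrier of 11.7 kcal/mol in electronic energy above the separated molecules at B3LYP-D3(BJ)/def2-TZVP//B3LYP-D3(BJ)/def2-SVP in the gas phase. The next single point yields a barrier of 14.5 kcal/mol in electronic energy above the separated molecules at M06-2X/def2-TZVP//B3LYP-D3(BJ)/def2-SVP in the gas phase.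

Now the differences against the level of the geometries, in the same order. In electronic energy in the gas phase, the change from B3LYP-D3(BJ)/def2-SVP to PBE0-D3(BJ)/def2-SVP//B3LYP-D3(BJ)/def2-SVP lowers the barrier, counted from the separated molecules, by 1.8 kcal/mol. In electronic energy in the gas phase, the change from B3LYP-D3(BJ)/def2-SVP to B3LYP-D3(BJ)/def2-TZVP//B3LYP-D3(BJ)/def2-SVP raises the barrier, counted from the separated molecules, by 3.5 kcal/mol. In electronic energy in the gas phase, the change from B3LYP-D3(BJ)/def2-SVP to M06-2X/def2-TZVP//B3LYP-D3(BJ)/def2-SVP raises the barrier, counted from the separated molecules, by 6.3 kcal/mol.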